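`C=C[O-:9].O=[C:7]1OC[CH:1]=[CH:8]1`

The bonds to account for are O9-C1, C1-C8 and C8-C7, and the reaction as drawn is the only witness so far: `C=C[O-:9].O=[C:7]1OC[CH:1]=[CH:8]1>>C=C[O:9][C@@H:1]1CO[C:7]([O-])=[CH:8]1`. O9-C1 forms. C1-C8 drops to a single bond. C8-C7 rises to a double bond. Check each against the drawing. On the left, O9 is the negatively charged oxygen of `C=C[O-]`, attached to a vinyl group, and it stays attached to that group in `C=C[O:9][C@H:1]1[CH:8]=[C:7]([O-])OC1`. The ring of `O=[C:7]1[CH:8]=[CH:1]CO1` has five atoms and remains a ring of five atoms on the right. In that ring C1 is bonded to the methylene carbon and to C8, and C8 stands between C1 and C7. C1 carries one hydrogen on both sides of the arrow. C7 holds the ring oxygen and a second oxygen outside the ring. That outer oxygen is doubly bonded on the left and carries the negative charge on the right. The formal charge is thus drawn on different oxygens at the two ends of the arrow.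

As drawn, from left to right, this step is a conjugate addition to an unsaturated carbonyl compound.

Do not take the arrow's word for anything further: a drawing names the bonds and gives no energy. Each claim about the path now gets one question, on one pair of atoms at a time. Now the terms of the reckoning. The setting, unless another is named: electronic energy, B3LYP-D3(BJ)/ma-def2-SVP (with p functions on hydrogen), a conductor-like polarizable continuum model of dimethyl sulfoxide, with a barrier measured from the complex of the two partners; the geometries were optimised in that medium too. The bond orders are of Wiberg's kind, in the IAO basis. The path runs in one stage.

How far is O9 from C1 at the point to inspect? At 3% of the stretch of the path in which the bonds change, the electronic energy at B3LYP-D3(BJ)/ma-def2-SVP (with p functions on hydrogen) in a conductor-like polarizable continuum model of dimethyl sulfoxide is 0.9 kcal/mol above the complex of the two partners, with O9-C1 at 2.73 Å (bond order 0.05).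

How high is the barrier to joining O9 to C1? The calculation finds a barrier of 6.8 kcal/mol above the complex of the two partners, in electronic energy at B3LYP-D3(BJ)/ma-def2-SVP (with p functions on hydrogen) in a conductor-like polarizable continuum model of dimethyl sulfoxide. Beside it stands a barrier of 7.1 kcal/mol above the complex of the two partners, in electronic energy at ωB97M-V/def2-TZVP//B3LYP-D3(BJ)/ma-def2-SVP (with p functions on hydrogen) in a conductor-like polarizable continuum model of dimethyl sulfoxide.

How far has the forming bond come at the transition state? Early or late is judged here by the bond order: the forming bond has come 60% of its way at the transition state (early under 40%, late over 60%), which makes it central; the place on the way, in per cent of the stretch, is a second measure. Which place on the stretch marks the midway change of O9-C1? O9-C1 reaches half of its change at 72% of the stretch of the path in which the bonds change.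

Where does the transition state lie? 78% of that stretch lies before the transition state. And O9-C1 at that place on the stretch? At 78% of the stretch of the path in which the bonds change, the electronic energy at B3LYP-D3(BJ)/ma-def2-SVP (with p functions on hydrogen) in a conductor-like polarizable continuum model of dimethyl sulfoxide is 6.8 kcal/mol above the complex of the two partners, with O9-C1 at 1.83 Å (bond order 0.48). The path goes on beyond the point at 78% of that stretch: the energy there is still 2.8 kcal/mol above the minimum at the product end of the path. The calculation gives a reaction energy that comes to 4.0 kcal/mol between the minima at the two ends of the path, in electronic energy at B3LYP-D3(BJ)/ma-def2-SVP (with p functions on hydrogen) in a conductor-like polarizable continuum model of dimethyl sulfoxide.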